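How high is the barrier of this step, and what does the number depend on?

Start with the drawing: `CCC/[C:4]([C:9](C(F)(F)F)=[O:1])=[C:2](\C)[O:8][C:6](C)=O>>CCC/[C:4](=[C:9](\C(F)(F)F)[O:1][C:6](C)=O)[C:2](C)=[O:8]`. On the left, O8 carries the acetyl carbon C6 and sits on C2, which also bears a methyl group and is double-bonded to C4. C4 carries a propyl chain and C9. C9 is a carbonyl carbon, with O1 as its oxygen and a trifluoromethyl group beside it. On the right, C6 sits on O1, C9 keeps the trifluoromethyl group and is double-bonded to C4, and C2 is now the carbonyl carbon, with O8 as its oxygen and the methyl group beside it.

Comparing the two sides, O1-C6 forms and O8-C6 breaks. C4-C2 drops to a single bond, C9-C4 rises to a double bond, C2-O8 rises to a double bond and O1-C9 drops to a single bond.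

As drawn, from left to right, this step is a 1,5-shift of an acyl group between the two oxygens of an enol ester of a 1,3-dicarbonyl compound.

What could one estimate from the structures alone? The forecaster reasoned that the trifluoromethyl group would destabilize the free carbonyl at C9. It expected that group to be tolerated better on the enol carbon of the product. The free carbonyl at C2 would then be an ordinary ketone, so the step should run modestly downhill. For the climb, the forecaster pictured C6 partly bonded to both oxygens at the saddle point. The forecaster reasoned that the bond to O8 would have to lengthen while the bond to O1 stayed weak. It reasoned that the carbonyl at C6 would also have to bend out of conjugation. It thought the pull of O1 and the release of energy would ease that climb slightly.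

Now we need a convention for the numbers. Barriers are counted from the reactant at its lowest located minimum; unless something else is named they are given in electronic energy, in the gas phase, at ωB97M-V/def2-TZVP//B3LYP-D3(BJ)/def2-SVP.

On that footing the calculation gives a barrier in electronic energy above the reactant at its lowest located minimum at ωB97M-V/def2-TZVP//B3LYP-D3(BJ)/def2-SVP in the gas phase that comes to 15.7 kcal/mol. As for the height of the climb, the blind forecast of 31.0 kcal/mol for the barrier in electronic energy above the reactant at its lowest located minimum at ωB97M-V/def2-TZVP//B3LYP-D3(BJ)/def2-SVP in the gas phase lies 15.3 kcal/mol over the calculated value.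

That is one number for one saddle point, so let us keep the geometries and vary the level of theory. The barrier in electronic energy above the reactant at its lowest located minimum in the gas phase, always with the saddle point and the minima on both sides as optimised at B3LYP-D3(BJ)/def2-SVP, comes to 13.3 kcal/mol at B3LYP-D3(BJ)/def2-SVP, 12.9 kcal/mol at B3LYP-D3(BJ)/6-31G(d), 17.8 kcal/mol at M06-2X/def2-TZVP, 13.3 kcal/mol at PBE0-D3(BJ)/def2-SVP and 15.7 kcal/mol at ωB97M-V/def2-TZVP.

Each comparison can also be read on its own. In electronic energy in the gas phase, the change from B3LYP-D3(BJ)/def2-SVP to B3LYP-D3(BJ)/6-31G(d)//B3LYP-D3(BJ)/def2-SVP moves the barrier, counted from the reactant at its lowest located minimum, by 0.4 kcal/mol, which counts as about the same. Next, in electronic energy in the gas phase, the change from B3LYP-D3(BJ)/def2-SVP to PBE0-D3(BJ)/def2-SVP//B3LYP-D3(BJ)/def2-SVP moves the barrier, counted from the reactant at its lowest located minimum, by 0.0 kcal/mol, which counts as about the same. Then, in electronic energy in the gas phase, the change from B3LYP-D3(BJ)/def2-SVP to M06-2X/def2-TZVP//B3LYP-D3(BJ)/def2-SVP raises the barrier, counted from the reactant at its lowest located minimum, by 4.5 kcal/mol.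

Where does the step lead? The path closes with a 0.0 kcal/mol reaction energy in electronic energy between the minima at the two ends of the path at B3LYP-D3(BJ)/def2-SVP in the gas phase. The calculation also gives a -0.7 kcal/mol reaction energy in electronic energy between the minima at the two ends of the path at ωB97M-V/def2-TZVP//B3LYP-D3(BJ)/def2-SVP in the gas phase. The final figure is a -0.7 kcal/mol reaction energy in electronic energy between the separate, relaxed molecules of the two sides at ωB97M-V/def2-TZVP//B3LYP-D3(BJ)/def2-SVP in the gas phase. The blind forecast of -5.0 kcal/mol for the reaction energy in electronic energy between the separate, relaxed molecules of the two sides at ωB97M-V/def2-TZVP//B3LYP-D3(BJ)/def2-SVP in the gas phase lies 4.3 kcal/mol under the calculated value.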